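In this anion, which gives way earlier on the path: the bond from nitrogen to the acetate oxygen, or the bond that ties the ring carbon to the carbonyl carbon?

Here is the step as drawn: `C[C:8](=O)[O:5][N-:3][C:7](=[O:2])[C:6]1(c2ccc(Cl)cc2)CC1>>C[C:8](=O)[O-:5].Clc1ccc([C:6]2([N:3]=[C:7]=[O:2])CC2)cc1`.

The step drawn here, read from left to right, is a Lossen rearrangement of an O-acyl hydroxamate anion to an isocyanate and a carboxylate ion.

Start on the left. N3 carries the negative charge and has two neighbours: the carbonyl carbon C7 and O5, the oxygen that links it to the acetate group. The molecule also holds a three-membered ring, and one carbon of that ring bears a chlorophenyl group. That carbon is C6, and C6 is bonded to C7.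

Now the right. C6 is bonded to N3, C7 is the middle carbon of the isocyanate, and the acetate stands apart as a free ion. So C6-N3 forms, while C6-C7 and N3-O5 break. C7-N3 rises to a double bond. One bond forms and two break, and the ring and the chlorophenyl group travel with C6.

That leaves the questions a bench chemist wants settled. Does acetate leave on its own, so that an intermediate with a bare nitrogen appears along the way? Or does C6 start across while acetate is still attached? The path runs in one stage.

What does the single saddle point look like? The optimised structure has lengths of 2.01 Å for C6-N3 and 1.69 Å for C6-C7 and 2.15 Å for N3-O5 at the transition state. For scale, the starting anion has N3-O5 at 1.46 Å at the reactant end of the path and C6-C7 at 1.53 Å. The isocyanate ends with C6-N3 at 1.43 Å at the product end of the path.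

The charges are IAO charges and the bond orders are of Wiberg's kind, in the IAO basis, at B3LYP-D3(BJ)/ma-def2-SVP (with p functions on hydrogen). How far has each bond come? N3-O5 stands at 72% of its change in bond order at the transition state, while C6-C7 stands at 38% of its change in bond order. C6-N3 stands at 30% of its change in bond order. The bond order of C6-C7 at the transition state, 0.58, is larger than that of N3-O5, 0.25. Along the path C6-C7 lags behind N3-O5, and N3-O5 is further along than C6-N3 at the transition state.

What about the bonds around C7 and in the leaving group? Around C7 the saddle point has a bond order of 1.71 for C7-N3 at the transition state and a bond order of 1.59 for C7-O2, and in the leaving group it has a bond order of 1.39 for C8-O5.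

Which atom takes on the charge as the acetate departs? The leaving oxygen shows a charge of -0.28 e on O5 at the reactant end of the path, then a charge of -0.59 e on O5 at the transition state. The nitrogen shows a charge of -0.39 e on N3 at the reactant end of the path, then a charge of -0.30 e on N3 at the transition state.

Where between the two ends does this structure lie? This is a central transition state, and on average the three forming and breaking bonds stand at 47% of their change in bond order at the transition state.

How high is the climb to it, and where does the step end? Unless something else is named, barriers are counted from the minimum at the reactant end of the path and given in electronic energy, in a conductor-like polarizable continuum model of water, at ωB97M-V/def2-TZVP//B3LYP-D3(BJ)/ma-def2-SVP (with p functions on hydrogen); the geometries were optimised in that medium too. The calculation gives a barrier of 29.2 kcal/mol at ωB97M-V/def2-TZVP//B3LYP-D3(BJ)/ma-def2-SVP (with p functions on hydrogen) in a conductor-like polarizable continuum model of water, in electronic energy, above the minimum at the reactant end of the path.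

How much of that climb depends on the surrounding medium? Going from the gas phase to a conductor-like polarizable continuum model of water at B3LYP-D3(BJ)/ma-def2-SVP (with p functions on hydrogen), both on the geometries optimised in a conductor-like polarizable continuum model of water, in electronic energy, lowers the barrier, counted from the reactant at its lowest located minimum, by 3.4 kcal/mol.

The step ends, with isocyanate and acetate apart, at a -27.9 kcal/mol reaction energy at ωB97M-V/def2-TZVP//B3LYP-D3(BJ)/ma-def2-SVP (with p functions on hydrogen) in a conductor-like polarizable continuum model of water, in electronic energy, between the minima at the two ends of the path.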